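The ring of atoms in which the bonds change is what has to be known at the outset, and the reaction as drawn holds the answer: `CC(=O)[CH:8]=[N+:7]=[N-:3].CC[C:2]#[C:9]C>>CC[C:2]1=[C:9](C)[N:3]=[N:7][C@H:8]1C(C)=O`. At the saddle point the reacting atoms form a ring of five: C8, N7, N3, C9 and C2. Two bonds form, C8-C2 and N3-C9. C8-N7 drops to a single bond, and C2-C9 is drawn triple on the left and double on the right. C8 carries the carbonyl group, C2 the ethyl group and C9 the methyl group. The step drawn here, read from left to right, is a 1,3-dipolar cycloaddition of a diazo compound to an alkyne.

Where do the structures behind any energy come from? The saddle point and the minima on both sides were optimised at B3LYP-D3(BJ)/def2-SVP, and every other level here is a single point on those geometries. How high is the barrier, and how far does the number differ from level to level? The setting, unless another is named: electronic energy, B3LYP-D3(BJ)/def2-SVP, the gas phase, with a barrier measured from the separated molecules.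

The calculation arrives at a barrier of 16.0 kcal/mol at B3LYP-D3(BJ)/def2-SVP in the gas phase, in electronic energy, above the separated molecules. What is the number with the dispersion term left out? That level yields a barrier of 24.2 kcal/mol at B3LYP/def2-SVP//B3LYP-D3(BJ)/def2-SVP in the gas phase, in electronic energy, above the separated molecules. With the dispersion term kept, what does another basis set give? One single point brings a barrier of 14.5 kcal/mol at B3LYP-D3(BJ)/6-31G(d)//B3LYP-D3(BJ)/def2-SVP in the gas phase, in electronic energy, above the separated molecules. A further one brings a barrier of 19.2 kcal/mol at B3LYP-D3(BJ)/def2-TZVP//B3LYP-D3(BJ)/def2-SVP in the gas phase, in electronic energy, above the separated molecules. Two levels remain to be asked. The first of them gives a barrier of 19.4 kcal/mol at ωB97X-D/def2-SVP//B3LYP-D3(BJ)/def2-SVP in the gas phase, in electronic energy, above the separated molecules. The second gives a barrier of 22.4 kcal/mol at M06-2X/def2-TZVP//B3LYP-D3(BJ)/def2-SVP in the gas phase, in electronic energy, above the separated molecules.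

What does the reaction energy come to, taken in the same order of levels? The series opens with a reaction energy of -47.0 kcal/mol at B3LYP-D3(BJ)/def2-SVP in the gas phase, in electronic energy, between the separate, relaxed molecules of the two sides and a reaction energy of -38.7 kcal/mol at B3LYP/def2-SVP//B3LYP-D3(BJ)/def2-SVP in the gas phase, in electronic energy, between the separate, relaxed molecules of the two sides. The two other basis sets bring a reaction energy of -49.8 kcal/mol at B3LYP-D3(BJ)/6-31G(d)//B3LYP-D3(BJ)/def2-SVP in the gas phase, in electronic energy, between the separate, relaxed molecules of the two sides and a reaction energy of -40.5 kcal/mol at B3LYP-D3(BJ)/def2-TZVP//B3LYP-D3(BJ)/def2-SVP in the gas phase, in electronic energy, between the separate, relaxed molecules of the two sides. The remaining pair brings a reaction energy of -53.6 kcal/mol at ωB97X-D/def2-SVP//B3LYP-D3(BJ)/def2-SVP in the gas phase, in electronic energy, between the separate, relaxed molecules of the two sides and a reaction energy of -43.6 kcal/mol at M06-2X/def2-TZVP//B3LYP-D3(BJ)/def2-SVP in the gas phase, in electronic energy, between the separate, relaxed molecules of the two sides.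

How large is each shift of the barrier, counted against the geometry's own level? The dispersion term comes up for inspection here. At B3LYP-D3(BJ)/def2-SVP, in electronic energy, the D3(BJ) dispersion term lowers the barrier, counted from the separated molecules, by 8.2 kcal/mol. Now the basis sets, one after the other. From B3LYP-D3(BJ)/def2-SVP to B3LYP-D3(BJ)/6-31G(d)//B3LYP-D3(BJ)/def2-SVP the barrier, counted from the separated molecules, falls by 1.5 kcal/mol; both barriers are in electronic energy in the gas phase. From B3LYP-D3(BJ)/def2-SVP to B3LYP-D3(BJ)/def2-TZVP//B3LYP-D3(BJ)/def2-SVP the barrier, counted from the separated molecules, rises by 3.2 kcal/mol; both barriers are in electronic energy in the gas phase. What of the last two levels? From B3LYP-D3(BJ)/def2-SVP to ωB97X-D/def2-SVP//B3LYP-D3(BJ)/def2-SVP the barrier, counted from the separated molecules, rises by 3.4 kcal/mol; both barriers are in electronic energy in the gas phase. The final question concerns the last level of the series. From B3LYP-D3(BJ)/def2-SVP to M06-2X/def2-TZVP//B3LYP-D3(BJ)/def2-SVP the barrier, counted from the separated molecules, rises by 6.4 kcal/mol; both barriers are in electronic energy in the gas phase.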